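`[Pd+:4]<-1(<-[P:3](c2ccccc2)(CC[P:5]1(c1ccccc1)c1ccccc1)c1ccccc1)[C@H:6]([CH2:1]c1cc([nH]c1)C(=O)/C=C/c1cc(OC)ccc1OC)C(=O)OC`

Next to Pd4 we find P3, P5 and C6. C6 carries a methyl ester and is bonded to C1; C1 carries H1 and a pyrrole ring, and that ring holds a ketone that leads through an alkene to a dimethoxyphenyl ring. We write the step on the board. `[Pd+:4]<-1(<-[P:3](c2ccccc2)(CC[P:5]1(c1ccccc1)c1ccccc1)c1ccccc1)[C@H:6]([CH2:1]c1cc([nH]c1)C(=O)/C=C/c1cc(OC)ccc1OC)C(=O)OC>>[PdH+:4]<-1<-2(<-[CH:1](c3cc(C(=O)/C=C/c4cc(ccc4OC)OC)[nH]c3)=[CH:6]1C(=O)OC)<-[P:5](c1ccccc1)(CC[P:3]2(c1ccccc1)c1ccccc1)c1ccccc1` The step is a beta-hydride elimination at cationic palladium. At the start Pd4 bears bis(diphenylphosphino)ethane. Both energies and geometries were taken from OrbMol v2 (a neural network potential). In the drawing Pd4-H1 forms while C1-H1 breaks; C1 joins Pd4 as part of the bound alkene. We watch C6 as well, the neighbour of C1 on the carbon frame.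

The drawing leaves us some questions. Does H1 reach the metal before C1 lets it go? It is not drawn, but at the start H1 and C1 are already held by Pd4, an agostic contact. Which atom faces which across the metal, and do the ligands trade places along the way? At the start C6 stands across Pd4 from P5, at the end the former H1 from P3; rearranged forms were not examined. On which side of the new double bond do the ester and the pyrrole ring land? At the end the two groups on the bound alkene stand on one side of the double bond.

Now we walk along the path, beginning with the hydrogen in transit. C1-H1 moves from 1.18 Å in the first minimum to 1.72 Å at the transition state. We follow that hydrogen on to its new partner. Pd4-H1 passes from 1.58 Å at the saddle to 1.56 Å in the second minimum. Next we turn to the carbons on the metal. In the first minimum Pd4-C1 is 2.33 Å, at the saddle point 2.27 Å. Pd4-C6 is 2.05 Å in the first minimum, 2.18 Å at the saddle point and 2.26 Å in the second minimum. We then read the link between those carbons. In the first minimum C6-C1 is 1.51 Å, at the saddle point 1.41 Å, in the second minimum 1.37 Å. Last come the two ends of the chelate, each with its own partner across the metal. Pd4-P3 reads 2.33 Å at the transition state, against 2.25 Å in the first minimum and 2.37 Å in the second minimum. Pd4-P5 comes to 2.28 Å at the saddle, against 2.34 Å in the first minimum and 2.24 Å in the second minimum.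

With the shapes on the board, we turn to the energies. OrbMol v2 imitates ωB97M-V/def2-TZVPD, and a small network trained at that level on like steps corrected the electronic energies. The complex holds one positive charge overall, with no counterion. Gas-phase electronic energy is meant, counted from the starting form. On that scale the step faces a 6.6 kcal/mol barrier. The barrier belongs to a single starting conformer. The end lies 5.5 kcal/mol above the start. One barrier of the step, forward or back, lies near the method's error. The electronic energies contain no zero-point energy, while a hydrogen moves in this step.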